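The step `C/[CH:1]=[CH:8]\[CH2:3][O:2]/[CH:9]=[CH:6]/c1ccccc1F>>C[C@H:1]([CH:8]=[CH2:3])[C@@H:6](c1ccccc1F)[CH:9]=[O:2]` starts from an ether in which C1 carries a methyl group and is doubly bonded to C8, and C8 is joined to the methylene carbon C3. C3 is bonded to the oxygen O2, O2 to C9, and C9 is doubly bonded to C6, which carries a phenyl ring with an ortho fluorine. As drawn, C6-C1 forms and O2-C3 breaks, C9-O2 rises to a double bond, C3-C8 rises to a double bond, C6-C9 drops to a single bond and C8-C1 drops to a single bond. The product is an aldehyde with stereocentres at the adjacent carbons C1 and C6. As drawn, from left to right, this step is a Claisen-type [3,3]-sigmatropic rearrangement of an allyl vinyl or allyl aryl ether, sulfide or amine. The reacting atoms C1, C8, C3, O2, C9 and C6 form a ring of six atoms at the transition state, in a chair shape.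

The forecaster reasoned that the methyl group on C1 should slightly raise the cost of forming the new bond at that carbon. The forecaster thought that the aryl ring on C6 should stabilise the charge or radical character developing there and lower the barrier. It judged the fluorine to be a weak perturbation. It reasoned that the barrier should lie a bit below that of an unsubstituted parent. The forecaster argued that the step should release energy because the carbonyl formed is much stronger. It expected the lost conjugation of the aryl ring and the two adjacent stereocentres to trim that gain.

For the numbers that come next, unless something else is named, barriers are counted from the reactant at its lowest located minimum and given in electronic energy, in the gas phase, at ωB97M-V/def2-TZVP//B3LYP-D3(BJ)/def2-SVP. The calculation places the saddle point at a barrier that comes to 30.6 kcal/mol in electronic energy above the reactant at its lowest located minimum at ωB97M-V/def2-TZVP//B3LYP-D3(BJ)/def2-SVP in the gas phase. The blind forecast of 27.0 kcal/mol for the barrier in electronic energy above the reactant at its lowest located minimum at ωB97M-V/def2-TZVP//B3LYP-D3(BJ)/def2-SVP in the gas phase came out 3.6 kcal/mol too low.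

Zero-point energy enters next, in a barrier that comes to 29.0 kcal/mol in electronic energy with zero-point energy above the reactant at its lowest located minimum at ωB97M-V/def2-TZVP//B3LYP-D3(BJ)/def2-SVP in the gas phase. Enthalpy brings a barrier that comes to 28.6 kcal/mol in enthalpy above the reactant at its lowest located minimum at ωB97M-V/def2-TZVP//B3LYP-D3(BJ)/def2-SVP in the gas phase. The free energy of activation is the free energy of the transition state minus that of the reactant, the quantity that governs the rate of a step. The harmonic treatment yields a barrier that comes to 30.6 kcal/mol in free energy (harmonic, 1 atm) above the reactant at its lowest located minimum at ωB97M-V/def2-TZVP//B3LYP-D3(BJ)/def2-SVP in the gas phase. A change of standard state brings a barrier that comes to 30.6 kcal/mol in free energy (harmonic, 1 M) above the reactant at its lowest located minimum at ωB97M-V/def2-TZVP//B3LYP-D3(BJ)/def2-SVP in the gas phase. The treatment of the low modes then gives a barrier that comes to 30.0 kcal/mol in free energy (low modes after Grimme, 1 atm) above the reactant at its lowest located minimum at ωB97M-V/def2-TZVP//B3LYP-D3(BJ)/def2-SVP in the gas phase. With the standard state changed once again, the value is a barrier that comes to 30.0 kcal/mol in free energy (low modes after Grimme, 1 M) above the reactant at its lowest located minimum at ωB97M-V/def2-TZVP//B3LYP-D3(BJ)/def2-SVP in the gas phase.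

The level of theory is the other thing that can be varied on the same geometries. With the saddle point and the minima on both sides kept as optimised at B3LYP-D3(BJ)/def2-SVP, the barrier in electronic energy above the reactant at its lowest located minimum in the gas phase comes to 24.8 kcal/mol at B3LYP-D3(BJ)/def2-SVP, 31.9 kcal/mol at M06-2X/6-31G(d), 29.2 kcal/mol at ωB97X-D/6-311+G(d,p), 31.9 kcal/mol at ωB97X-D/def2-SVP and 30.6 kcal/mol at ωB97M-V/def2-TZVP. Taken one at a time, with B3LYP-D3(BJ)/def2-SVP as the reference, M06-2X/6-31G(d)//B3LYP-D3(BJ)/def2-SVP gives a barrier, counted from the reactant at its lowest located minimum, that is 7.1 kcal/mol higher, in electronic energy in the gas phase. Next, with B3LYP-D3(BJ)/def2-SVP as the reference, ωB97X-D/6-311+G(d,p)//B3LYP-D3(BJ)/def2-SVP gives a barrier, counted from the reactant at its lowest located minimum, that is 4.4 kcal/mol higher, in electronic energy in the gas phase. Then, with B3LYP-D3(BJ)/def2-SVP as the reference, ωB97X-D/def2-SVP//B3LYP-D3(BJ)/def2-SVP gives a barrier, counted from the reactant at its lowest located minimum, that is 7.1 kcal/mol higher, in electronic energy in the gas phase.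

The step leads on to the aldehyde. The path has a -13.4 kcal/mol reaction energy in electronic energy between the minima at the two ends of the path at ωB97M-V/def2-TZVP//B3LYP-D3(BJ)/def2-SVP in the gas phase. The same path shows a -9.7 kcal/mol reaction energy in electronic energy between the minima at the two ends of the path at B3LYP-D3(BJ)/def2-SVP in the gas phase. The step has a -15.5 kcal/mol reaction energy in electronic energy between the reactant and the product, each at its lowest located minimum at ωB97M-V/def2-TZVP//B3LYP-D3(BJ)/def2-SVP in the gas phase. On the reaction energy, the blind forecast of -17.0 kcal/mol for the reaction energy in electronic energy between the reactant and the product, each at its lowest located minimum at ωB97M-V/def2-TZVP//B3LYP-D3(BJ)/def2-SVP in the gas phase came out 1.5 kcal/mol too low, which counts as a hit.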